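Each molecule in `C=C[C:7]#[N+:6][O-:8].CCS(=O)(=O)[C:9]#[N:2]>>C=C[c:7]1[n:6][o:8][c:9](S(=O)(=O)CC)[n:2]1` brings a carbon-nitrogen triple bond to the reaction, and each of these two carbons carries one substituent: a vinyl group on C7, an ethylsulfonyl group on C9.

As drawn, from left to right, this step is a 1,3-dipolar cycloaddition of a nitrile oxide to a nitrile.

The nitrile oxide is built on the three-atom chain C7, N6, O8. C7 is joined by a triple bond to N6, which bears the formal positive charge. N6 is joined by a single bond to O8, the terminal oxygen, which bears the formal negative charge. The vinyl group is the one other neighbour of C7. In the nitrile, C9 is bonded directly to sulfur, and that sulfur carries two oxo oxygens and an ethyl group. N2 is the terminal atom of this molecule and bears no substituent.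

Two bonds form: C7-N2 and O8-C9. The carbon end of the chain meets the nitrogen of the nitrile, and the oxygen end of the chain meets its carbon. C7-N6 and N2-C9 are drawn as triple bonds on the left, and neither is drawn triple on the right. No bond breaks as drawn. At the saddle point the five reacting atoms C7, N6, O8, C9 and N2 form a ring.

The product holds a new five-membered ring of two carbons, two nitrogens and one oxygen, uncharged as drawn, with the vinyl group on C7 and the ethylsulfonyl group on C9.

Both barriers count from the separated molecules, at B3LYP-D3(BJ)/def2-SVP, with geometries and harmonic frequencies of that level, as ideal gases at 298.15 K and 1 atm each; in this class two molecules meet at the saddle point. A Gibbs free energy of activation adds to the electronic barrier the changes in zero-point energy, thermal enthalpy and, times minus the temperature, entropy. 3.6 kcal/mol in electronic energy, 17.2 kcal/mol in free energy: a correction of +13.6 kcal/mol. The entropy term alone comes to +13.2 kcal/mol: at the saddle point two molecules move as one unit, and free motion has turned into vibration. 56 reactions of the class are counted: their median correction is +12.7 kcal/mol, and four of five run from +11.7 kcal/mol to +13.6 kcal/mol; here it lies at the upper end of that range. Adding 12.7 kcal/mol to the electronic barrier of each of these reactions gave the one in free energy to within 1.0 kcal/mol in at least four cases in five: the margin to keep. Here: 3.6 kcal/mol plus 12.7 kcal/mol makes 16.3 kcal/mol, against 17.2 kcal/mol computed: 0.9 kcal/mol apart, inside the margin.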